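`C/[N:4]=[N+:1](\C)[N-:3]C(=O)C(F)(F)F.C[C:2]([N+](=O)[O-])=[CH2:7]`

Look at the ring of five atoms in which the bonds change: N4, N1 and N3 from one molecule, C2 and C7 from the other. Here is the reaction as drawn: `C/[N:4]=[N+:1](\C)[N-:3]C(=O)C(F)(F)F.C[C:2]([N+](=O)[O-])=[CH2:7]>>C[N:4]1[N:1](C)[N:3](C(=O)C(F)(F)F)[C@@:2](C)([N+](=O)[O-])[CH2:7]1`. What can you read off it? N4 carries a methyl group and is drawn doubly bonded to N1, which carries another methyl group and the formal positive charge. N3 carries the formal negative charge and the trifluoroacetyl group. In the other molecule, C7 is the methylene end of the double bond, and C2 bears a methyl group and the nitro group. Now compare the product. Two bonds form: N4-C7 and N3-C2. N4-N1 drops to a single bond, and C7-C2 drops to a single bond. The step drawn here, read from left to right, is a 1,3-dipolar cycloaddition of an azimine to an alkene. The transition state of this step is exo.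

Before you reach for any number, put the open questions plainly. How high does the saddle point stand? What exactly do you mean when you say "the barrier"? How far does the number move when the method for the energy changes and the structures stay as they are? And where does the step end?

You need a convention for the energies, so take it now: unless something else is named, an energy here is an electronic energy at ωB97M-V/def2-TZVP on geometries from B3LYP-D3(BJ)/def2-SVP in the gas phase, and a barrier is counted from the separated molecules. How high, then? The calculation gives a barrier in electronic energy above the separated molecules at ωB97M-V/def2-TZVP//B3LYP-D3(BJ)/def2-SVP in the gas phase that comes to 14.7 kcal/mol.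

Now turn to the method. What happens to that number when you change it? With the saddle point and the minima on both sides kept as optimised at B3LYP-D3(BJ)/def2-SVP, the barrier in electronic energy above the separated molecules in the gas phase comes to 7.0 kcal/mol at B3LYP-D3(BJ)/def2-SVP, 7.1 kcal/mol at B3LYP-D3(BJ)/6-31G(d), 11.8 kcal/mol at M06-2X/6-311+G(d,p), 9.0 kcal/mol at M06-2X/6-31G(d) and 14.7 kcal/mol at ωB97M-V/def2-TZVP. How far does each result move against the level that supplied the geometries? Take them one at a time. In electronic energy in the gas phase, the change from B3LYP-D3(BJ)/def2-SVP to B3LYP-D3(BJ)/6-31G(d)//B3LYP-D3(BJ)/def2-SVP moves the barrier, counted from the separated molecules, by 0.1 kcal/mol, which counts as about the same. Next, in electronic energy in the gas phase, the change from B3LYP-D3(BJ)/def2-SVP to M06-2X/6-31G(d)//B3LYP-D3(BJ)/def2-SVP raises the barrier, counted from the separated molecules, by 2.0 kcal/mol. And for the third comparison, in electronic energy in the gas phase, the change from B3LYP-D3(BJ)/def2-SVP to M06-2X/6-311+G(d,p)//B3LYP-D3(BJ)/def2-SVP raises the barrier, counted from the separated molecules, by 4.8 kcal/mol.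

Where does the step lead, once the ring has closed? The step has a reaction energy in electronic energy between the minima at the two ends of the path at B3LYP-D3(BJ)/def2-SVP in the gas phase that comes to -32.7 kcal/mol. It has a reaction energy in electronic energy between the minima at the two ends of the path at ωB97M-V/def2-TZVP//B3LYP-D3(BJ)/def2-SVP in the gas phase that comes to -36.2 kcal/mol.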